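The reactant is a short carbon chain: a central carbon with a methyl group stands between an imidic acid carbon, doubly bonded to an imine nitrogen and carrying a hydroxyl group, and a carbon that carries an amino group, a hydroxyl group and a hydrogen. The labelled reaction is `[H]/[N:6]=[C:3](\O)C(C)[CH:5](N)[OH:7]>>CC([CH:3](O)[NH2:6])[C:5](N)=[O:7]`. As drawn, C3-H5 and N6-H7 form, while C5-H5 and O7-H7 break, within a ring of six reacting atoms.

Reactant end of the path, transition state, product end: in that order, the named atoms' IAO charges, at B3LYP-D3(BJ)/def2-SVP, in e: H5 0.07, -0.16, 0.10; C5 0.22, 0.35, 0.43; O7 -0.56, -0.59, -0.50; H7 0.34, 0.29, 0.25; N6 -0.50, -0.46, -0.58; C3 0.37, 0.40, 0.21. H5 is the hydrogen that stands on the amino- and hydroxyl-bearing carbon in the reactant and on the former imidic acid carbon in the product; at the transition state H5 is more negative than at the reactant end of the path, by 0.23 e, and than at the product end, by 0.26 e. C5 is the carbon that H5 leaves, the one that becomes the carbonyl carbon of the amide group, and the largest shift toward positive charge among the named atoms on the way to the transition state is C5's: 0.13 e.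

Bond by bond, the Wiberg order (IAO basis, at B3LYP-D3(BJ)/def2-SVP) at the reactant end of the path, the transition state, the product end: C3-H5 0.00, 0.25, 0.92; N6-H7 0.09, 0.70, 0.88; C5-H5 0.92, 0.49, 0.00; O7-H7 0.78, 0.18, 0.04; C5-O7 1.00, 1.36, 1.68; C3-N6 1.81, 1.38, 1.04. O7-H7 is the bond of the hydroxyl group on C5, and C3-H5 is the new bond from carbon to hydrogen at the imine carbon; of the bonds that form or break, O7-H7, which breaks, has come furthest at the transition state, 81% of its change in bond order, and C3-H5, which forms, least, 27%. Over the bonds that form or break (C3-H5, N6-H7, C5-H5 and O7-H7), and not over those that only change their order, the synchronicity at the transition state comes to 0.75; at 1 all of them would have gone through the same share of their change in bond order. Added up over the changing bonds that end at one atom, the Wiberg orders at the reactant end of the path, at the transition state and at the product end come to: H5 (C3-H5 and C5-H5): 0.92, 0.74, 0.92, lowest at the transition state; C5 (C5-H5 and C5-O7): 1.92, 1.85, 1.68, at the transition state neither lowest nor highest by as much as 0.10. Where a labelled atom with two or more changing bonds is more negative at the transition state than at either end of the path, the sum of these bonds' orders is lowest at the transition state, by 0.10 or more against both ends, in 95 of every 100 such atoms in the steps computed for this set as this one was, neither lowest nor highest by that much in 5, and highest in 0; H5 belongs to the 95 with the lowest sum at the transition state. For this double transfer of hydrogen from the hydroxyl-bearing carbon and its oxygen to the imine group, the calculation finds a barrier in electronic energy above the minimum at the reactant end of the path at ωB97M-V/def2-TZVP//B3LYP-D3(BJ)/def2-SVP in the gas phase that comes to 54.7 kcal/mol.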